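The central carbon of the carbodiimide `C[N:9]=[C:7]=[N:1]c1cccc(Cl)c1`, C7, has two neighbours, N1 and N9, and each is joined to it by a double bond. N9 bears a methyl group. N1 bears a phenyl ring with a chlorine atom meta to the ring carbon attached to N1. In the acid `C[C:5](=[O:2])[OH:3]`, C5 bears a methyl group, the doubly bonded oxygen O2 and the singly bonded oxygen O3, and O3 carries the hydrogen H3. The reaction as drawn is `C[N:9]=[C:7]=[N:1]c1cccc(Cl)c1.C[C:5](=[O:2])[OH:3]>>C/[N:9]=[C:7](/[NH:1]c1cccc(Cl)c1)[O:2][C:5](C)=[O:3]`. As drawn, from left to right, this step is an addition of a carboxylic acid to a carbodiimide over a ring of six, giving the O-acylisourea. Two bonds form, N1-H3 and C7-O2, and one breaks, O3-H3. H3 passes from O3 to N1, which then bears the aryl ring, the former H3 and C7. The oxygen that joins C7 is O2, the doubly bonded oxygen of the acid, and the oxygen that held the hydrogen stays on C5 alone. O2-C5 drops to a single bond, and C5-O3 rises to a double bond. N1-C7 also drops to a single bond. In the product `C/[N:9]=[C:7](/[NH:1]c1cccc(Cl)c1)[O:2][C:5](C)=[O:3]`, C7 has three neighbours, N1, N9 and O2, all of them heteroatoms, and O2 links C7 to C5, the carbon that carries O3 and the methyl group. No structure was relaxed in a solvent model: each such model acts on the gas-phase geometries as they are; all barriers rest on electronic energies from B3LYP-D3(BJ)/def2-SVP; every barrier is taken from the separated molecules. For this step a barrier of 6.0 kcal/mol in a conductor-like polarizable continuum model of acetonitrile stands beside one of 6.7 kcal/mol in the SMD (solvation model based on density) continuum model of acetonitrile, a shift of +0.7 kcal/mol with the change of model. With 47 steps of this class counted, the shift of the barrier has +0.9 kcal/mol as its median and +0.6 kcal/mol to +1.2 kcal/mol as the span of eight in ten; this step belongs to those counted and lies within that span. Where a further step of this class comes in, add 0.9 kcal/mol to the value in the conductor-like model of acetonitrile, and the result estimates that step's barrier in the SMD model of acetonitrile; the margin that goes with the estimate is 0.3 kcal/mol, the farthest that the span runs from its median; such a margin leaves each model's own error aside. With this step's own numbers the rule reads 6.0 kcal/mol plus 0.9 kcal/mol, or 6.9 kcal/mol; in the SMD model of acetonitrile the calculation finds 6.7 kcal/mol; the gap, 0.2 kcal/mol, lies inside the margin; had nothing been added, 0.7 kcal/mol would lie between the two. On the same geometries the more reliable ωB97M-V/def2-TZVP puts this step's gas-phase barrier 6.0 kcal/mol higher than B3LYP-D3(BJ)/def2-SVP does.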